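Look at the groups around the reacting atoms in `C[C@H:5]1[CH2:7][C:4](=O)[O:3]1>>C[CH:5]=[O:3].O=[C:4]=[CH2:7]`, and read them straight off the drawing. What does C5 carry? It has a methyl group and one hydrogen, and it is the one stereocentre drawn in the reactant. Its neighbours in the ring are O3 and C7. And C7? It is a plain methylene, with two hydrogens and no other group on it. C4 is the carbonyl carbon: it has its own doubly bonded oxygen outside the ring and no hydrogen at all. O3 is the ring oxygen, with no group of its own, joined to C5 on one side and to C4 on the other. Read C4 and O3 as one unit and you have the ester group, closed on itself. Now count the ring in `C[C@H]1CC(=O)O1`: you get four atoms, three carbons and one oxygen.

As drawn, from left to right, this step is a [2+2] cycloreversion of a beta-lactone to a ketene and a carbonyl compound.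

Walk round the ring with me, edge by edge. Which bonds go? Two break: C7-C5 and O3-C4. Check the drawing and you will see that these are opposite edges of the ring. What happens to the other two edges? They stay, and each changes its character: C7-C4 rises to a double bond, and C5-O3 rises to a double bond. One molecule goes in, and two come out.

Where does each atom end up? Take the fragment with C5 and O3 first, which is `C[CH:5]=[O:3]`. C5 keeps its methyl group and its hydrogen, and O3 is now a carbonyl oxygen. The other fragment, with C4 and C7, is `[CH2:7]=[C:4]=O`. C4 keeps its outer oxygen and now has a double bond on each side, while C7 keeps both its hydrogens and becomes the methylene end. Does any hydrogen move? No: every hydrogen stays on the carbon that carried it. And the stereocentre at C5? You will find none in either product.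

Energies are electronic, at B3LYP-D3(BJ)/def2-SVP in the gas phase, counted from the minimum at the reactant end of the path; how far a bond has come means the share made of its change in Wiberg bond order between the path's two ends. This step's barrier is 52.9 kcal/mol and its reaction energy +25.2 kcal/mol. The saddle point has C7-C5 at 2.32 Å (bond order 0.35) and O3-C4 at 1.70 Å (bond order 0.52). On the mean the two breaking bonds have come 59% of their way at the saddle point; the 143 steps of its class computed alike show a median of 62%, eight of ten between 55% and 68%: this step lies inside that span. Cut in two at their median reaction energy, +25.4 kcal/mol, these steps part so: the less uphill half has its saddle points at a median of 57%, the other half at 65%: in this class the bonds have come less far at the saddle points of the less uphill steps; this step is of the less uphill half. Beside two other classes computed alike, from the most downhill on, each with its median reaction energy and the median of how far the bonds have come at its saddle points: a 1,3-dipolar cycloaddition of a diazo compound to an alkyne, 233 steps: -44.0 kcal/mol, 27%; a [3,3]-sigmatropic rearrangement of an allylic cyanate or thiocyanate to an isocyanate or isothiocyanate, 162 steps: -29.8 kcal/mol, 38%; this step's class, 143 steps: +25.4 kcal/mol, 62%. Eight of ten or more of the steps of this step's class keep within 7 points of its median; allow for as much on a next step of the class; less far the less uphill that next step is.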